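The question is how high the barrier of the step `COc1ccc([C@@H:6]([O:5][CH:4]=[CH2:8])[CH:9]=[CH2:2])cc1>>COc1ccc(/[CH:6]=[CH:9]\[CH2:2][CH2:8][CH:4]=[O:5])cc1` stands, and how that height depends on the zero and the level chosen.

As drawn, C6 carries a hydrogen, the para-methoxyphenyl ring, O5 and C9. O5 leads on to C4, which is double-bonded to the methylene end C8. C9 is double-bonded to the methylene end C2. The atoms C8, C4, O5, C6, C9 and C2 therefore form a chain of six with a methylene at each end. C8-C2 forms and O5-C6 breaks. C4-O5 rises to a double bond and C6-C9 rises to a double bond, while C8-C4 drops to a single bond and C9-C2 drops to a single bond. The step drawn here, read from left to right, is a Claisen-type [3,3]-sigmatropic rearrangement of an allyl vinyl or allyl aryl ether, sulfide or amine. At the saddle point the reacting atoms form a ring of six, in the chair shape.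

The forecaster reasoned that loss of O5-C6 should leave partial positive character on C6. It argued that the ring on C6 should stabilise that character through conjugation and bring the barrier below that of the parent ether. It thought that the cis alkene should push the barrier back up slightly. The forecaster judged that exchanging a carbon-oxygen single bond and a carbon-carbon double bond for a carbon-oxygen double bond and a carbon-carbon single bond should make the step clearly exothermic. It expected the ring to gain conjugation with the new double bond at C6-C9. The cis alkene should trim that gain slightly.

To put a number on the height, unless something else is named, barriers are counted from the reactant at its lowest located minimum and given in electronic energy, in the gas phase, at ωB97M-V/def2-TZVP//B3LYP-D3(BJ)/def2-SVP. The calculation arrives at a 31.4 kcal/mol barrier above the reactant at its lowest located minimum, in electronic energy at ωB97M-V/def2-TZVP//B3LYP-D3(BJ)/def2-SVP in the gas phase. The blind forecast of 25.0 kcal/mol for the barrier in electronic energy above the reactant at its lowest located minimum at ωB97M-V/def2-TZVP//B3LYP-D3(BJ)/def2-SVP in the gas phase was 6.4 kcal/mol too low.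

What about the zero? The path begins at a minimum of its own. From there the calculation has a 28.4 kcal/mol barrier above the minimum at the reactant end of the path, in electronic energy at ωB97M-V/def2-TZVP//B3LYP-D3(BJ)/def2-SVP in the gas phase.

Now the level of theory. Keeping the structures of the saddle point and of the minima on both sides as B3LYP-D3(BJ)/def2-SVP gave them, the barrier in electronic energy above the reactant at its lowest located minimum in the gas phase is 24.5 kcal/mol at B3LYP-D3(BJ)/def2-SVP, 31.2 kcal/mol at M06-2X/6-311+G(d,p), 31.2 kcal/mol at M06-2X/6-31G(d), 27.6 kcal/mol at PBE0-D3(BJ)/def2-SVP and 31.4 kcal/mol at ωB97M-V/def2-TZVP. The shifts against the level of the geometries come next. Set against B3LYP-D3(BJ)/def2-SVP, PBE0-D3(BJ)/def2-SVP//B3LYP-D3(BJ)/def2-SVP raises the barrier, counted from the reactant at its lowest located minimum, by 3.1 kcal/mol; both barriers are in electronic energy in the gas phase. The second comparison is this one: set against B3LYP-D3(BJ)/def2-SVP, M06-2X/6-31G(d)//B3LYP-D3(BJ)/def2-SVP raises the barrier, counted from the reactant at its lowest located minimum, by 6.7 kcal/mol; both barriers are in electronic energy in the gas phase. The third runs in the same form: set against B3LYP-D3(BJ)/def2-SVP, M06-2X/6-311+G(d,p)//B3LYP-D3(BJ)/def2-SVP raises the barrier, counted from the reactant at its lowest located minimum, by 6.7 kcal/mol; both barriers are in electronic energy in the gas phase.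

The step ends at the aldehyde `COc1ccc(/C=C\CCC=O)cc1`. The path has a reaction energy that comes to -20.4 kcal/mol between the minima at the two ends of the path, in electronic energy at ωB97M-V/def2-TZVP//B3LYP-D3(BJ)/def2-SVP in the gas phase. The same path has a reaction energy that comes to -21.0 kcal/mol between the minima at the two ends of the path, in electronic energy at B3LYP-D3(BJ)/def2-SVP in the gas phase. The two species have a reaction energy that comes to -18.2 kcal/mol between the reactant and the product, each at its lowest located minimum, in electronic energy at ωB97M-V/def2-TZVP//B3LYP-D3(BJ)/def2-SVP in the gas phase. The blind forecast of -19.0 kcal/mol for the reaction energy in electronic energy between the reactant and the product, each at its lowest located minimum at ωB97M-V/def2-TZVP//B3LYP-D3(BJ)/def2-SVP in the gas phase was 0.8 kcal/mol too low, which counts as a hit.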